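Take the reaction as drawn and look at which groups stand on the reacting atoms: `C1COC([N+:5]([CH-:7][CH:6]=[CH2:2])=[CH2:1])O1>>C1COC([N:5]2[CH:7]=[CH:6][CH2:2][CH2:1]2)O1`. As drawn, from left to right, this step is a 1,5-electrocyclisation of a C-vinyl azomethine ylide.

What does the reactant hold? At its centre stands N5, with a formal positive charge and three neighbours. One is C1, a methylene end joined to N5 by a double bond. Another is C7, a carbon with one hydrogen and the formal negative charge. The third is the ring carbon of a dioxolane, the carbon between the two ring oxygens, and it carries one hydrogen. That dioxolane ring has five members and hangs on N5 alone; none of its atoms carries a label in the reaction. From C7 the chain runs on to C6, which bears one hydrogen, and C6 is joined by a double bond to C2, a second methylene end. Read along the chain and you meet five atoms: C1, N5, C7, C6, C2, with a methylene end at each extreme.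

Which bonds change? C1-C2 forms, and this new bond joins the two methylene ends. N5-C1 drops to a single bond. C6-C2 drops to a single bond. C7-C6 rises to a double bond. And what do you get? The product `[CH:6]1=[CH:7][N:5](C2OCCO2)[CH2:1][CH2:2]1` has a new five-membered ring of N5, C7, C6, C2 and C1. N5 now carries no formal charge and keeps the dioxolane ring as its substituent, and C1 and C2 are methylene groups of the new ring.

Counted from the reactant at its lowest located minimum: electronic energies, gas phase, geometries from B3LYP-D3(BJ)/def2-SVP throughout. This step's barrier reads 10.3 kcal/mol at M06-2X/def2-TZVP and 8.6 kcal/mol at ωB97M-V/def2-TZVP, a move by -1.7 kcal/mol. Eight of ten of the 49 steps of its class computed alike show a move between -2.4 kcal/mol and -1.4 kcal/mol, with a median of -1.7 kcal/mol: this step lies inside that span. Add the class's median to a barrier at M06-2X/def2-TZVP: in eight of ten or more of these steps the sum lay within 0.7 kcal/mol of the barrier at ωB97M-V/def2-TZVP; on a next step of the class allow for as much. For this step the sum is 8.6 kcal/mol and the barrier at ωB97M-V/def2-TZVP 8.6 kcal/mol: 0.0 kcal/mol apart, within the allowance; taken as it is, the barrier at M06-2X/def2-TZVP misses that at ωB97M-V/def2-TZVP by 1.7 kcal/mol; this step is one of the 49 steps counted.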